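`CN(C)C(=O)[C:7]1=[C:2](C)[CH2:9][S:1](=O)(=O)[CH2:8]1`

The ring as drawn has five atoms: S1 carries two oxygens and is flanked by the methylene carbons C8 and C9, and these two are joined through the double bond C7-C2. The dimethylamide group sits on C7, next to C8, and a methyl group sits on C2, next to C9. The two ends of the double bond therefore carry different groups, and the two methylene carbons differ with them: C8 has the amide-bearing carbon as its neighbour, C9 the methyl-bearing one. Reading the product against this ring, C8-S1 breaks and C9-S1 breaks, and the sulfur leaves with its two oxygens. C8-C7 rises to a double bond, C2-C9 rises to a double bond, and C7-C2 drops to a single bond. What remains is the open-chain diene `C=C(C)C(=C)C(=O)N(C)C`, beside `O=S=O`.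

The saddle point of this step and the minima on both sides were optimised at B3LYP-D3(BJ)/def2-SVP in gas phase; each other level here is a single point on those geometries. How high does the saddle point stand at the geometry's own level? What do the single points give for the same structures, and how far does each number lie from the first? Energies are given in electronic energy at B3LYP-D3(BJ)/def2-SVP in the gas phase, unless something else is named, and a barrier is counted from the reactant at its lowest located minimum.

For the opening of the ring in `CC1=C(C(=O)N(C)C)CS(=O)(=O)C1`, the calculation gives a 20.6 kcal/mol barrier in electronic energy above the reactant at its lowest located minimum at B3LYP-D3(BJ)/def2-SVP in the gas phase. A single point on these structures places the saddle point at a 29.6 kcal/mol barrier in electronic energy above the reactant at its lowest located minimum at M06-2X/6-311+G(d,p)//B3LYP-D3(BJ)/def2-SVP in the gas phase. A second single point yields a 30.0 kcal/mol barrier in electronic energy above the reactant at its lowest located minimum at ωB97X-D/def2-SVP//B3LYP-D3(BJ)/def2-SVP in the gas phase.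

Now the two ends of the step, the ring on one side and the diene with its partner on the other. Between them lies a reaction energy in electronic energy between the separate, relaxed molecules of the two sides at B3LYP-D3(BJ)/def2-SVP in the gas phase that comes to 12.6 kcal/mol. The first single point gives a reaction energy in electronic energy between the separate, relaxed molecules of the two sides at M06-2X/6-311+G(d,p)//B3LYP-D3(BJ)/def2-SVP in the gas phase that comes to 16.6 kcal/mol. The second gives a reaction energy in electronic energy between the separate, relaxed molecules of the two sides at ωB97X-D/def2-SVP//B3LYP-D3(BJ)/def2-SVP in the gas phase that comes to 16.9 kcal/mol.

How large is the distance from the geometry's own level to each of the others, taken for the barrier? Going from B3LYP-D3(BJ)/def2-SVP to M06-2X/6-311+G(d,p)//B3LYP-D3(BJ)/def2-SVP, in electronic energy in the gas phase, raises the barrier, counted from the reactant at its lowest located minimum, by 9.1 kcal/mol. For the remaining level, going from B3LYP-D3(BJ)/def2-SVP to ωB97X-D/def2-SVP//B3LYP-D3(BJ)/def2-SVP, in electronic energy in the gas phase, raises the barrier, counted from the reactant at its lowest located minimum, by 9.4 kcal/mol.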